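Which groups sit on or next to the reacting atoms can be read from the reaction as drawn: `Fc1c(F)c(F)c([C:4]([CH:9]=[C:1]=[O:5])=[O:7])c(F)c1F.C[C:10](C(F)(F)F)=[O:8]>>C[C@:10]1(C(F)(F)F)[O:7][C:4](c2c(F)c(F)c(F)c(F)c2F)=[CH:9][C:1](=[O:5])[O:8]1`.

As drawn, from left to right, this step is a [4+2] cycloaddition of an alpha-oxoketene with a carbonyl compound to a 1,3-dioxin-4-one.

On the left stand two molecules. The first has a ketone carbon, C4, doubly bonded to O7 and bearing a pentafluorophenyl ring, a benzene ring with fluorine on all five remaining positions. C4 is also bonded to C9, a carbon with one hydrogen. C9 belongs to the ketene unit, in which C1 is doubly bonded to both C9 and O5. The second molecule is a ketone whose carbonyl carbon, C10, bears a methyl group and a trifluoromethyl group and is doubly bonded to O8.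

On the right stands a single molecule with a six-membered ring, running C10, O7, C4, C9, C1, O8 and back to C10. Two bonds are new: O7-C10 forms between the ketone oxygen of the first molecule and the carbonyl carbon of the second, and C1-O8 forms between the central ketene carbon and the oxygen of the second. No bond is severed outright. C4-C9 rises to a double bond, with the pentafluorophenyl ring on C4 and the one hydrogen on C9. O7-C4, C9-C1 and C10-O8 each drop to a single bond. C1 bears O5 as a carbonyl oxygen in the ring. C10 carries O7 and O8 beside its methyl and trifluoromethyl groups, four different substituents, and the product is drawn with one configuration at this centre.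

A reaction energy is the difference between the separate, relaxed molecules of the two sides; one set of geometries, optimised at B3LYP-D3(BJ)/def2-SVP, serves both levels; all energies are electronic energies in the gas phase. This step's reaction energy is -33.0 kcal/mol at B3LYP-D3(BJ)/def2-SVP and -23.5 kcal/mol at B3LYP-D3(BJ)/def2-TZVP: a shift of +9.5 kcal/mol. Over 473 counted steps of this class, the same change of level shifts the reaction energy by +7.6 kcal/mol in the median, by +6.4 kcal/mol to +9.2 kcal/mol in eight of ten; this step is among those counted and lies over that span. Given a further step of the class, the reaction energy at B3LYP-D3(BJ)/def2-TZVP is estimated as the one at B3LYP-D3(BJ)/def2-SVP plus 7.6 kcal/mol, usually to within 1.6 kcal/mol, that span's farthest reach from its median; that margin is on the change of level alone. This step by the rule: -33.0 kcal/mol plus 7.6 kcal/mol comes to -25.4 kcal/mol, where B3LYP-D3(BJ)/def2-TZVP gives -23.5 kcal/mol; the difference, 1.9 kcal/mol, is outside the margin.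

How often such an estimate holds was counted on some computed cases of the class; for further cases it may hold less often.

On the same geometries the more reliable ωB97M-V/def2-TZVP gives this step a reaction energy of -30.2 kcal/mol.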